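I start with the ring in which the bonds change, and I write the step out to see it: `C[C:2](C)(/[CH:4]=[CH:6]/C1CCC1)[O:1][C:9]#[N:7]>>C[C:2](C)=[CH:4][C@H:6](C1CCC1)[N:7]=[C:9]=[O:1]`. Six atoms make that ring: O1, C2, C4, C6, N7 and C9. In the reactant an open chain runs C6, C4, C2, O1, C9, N7, and the gap between N7 and C6 closes the ring. C2 carries two methyl groups. C6 carries the cyclobutyl ring. N7-C6 is the new bond. O1-C2 breaks. C4-C6 drops to a single bond. C2-C4 rises to a double bond. C9-O1 rises to a double bond. N7-C9 is drawn triple on the left and double on the right. The step drawn here, read from left to right, is a [3,3]-sigmatropic rearrangement of an allylic cyanate or thiocyanate to an isocyanate or isothiocyanate.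

Which number do I call the barrier? How far does it move from one kind of energy to the next? How far does it move from one level to another?

I fix my reference now: unless something else is named, barriers are counted from the reactant at its lowest located minimum and given in electronic energy, in the gas phase, at ωB97M-V/def2-TZVP//B3LYP-D3(BJ)/def2-SVP. The calculation gives a 13.6 kcal/mol barrier at ωB97M-V/def2-TZVP//B3LYP-D3(BJ)/def2-SVP in the gas phase, in electronic energy, above the reactant at its lowest located minimum. That is my starting number.

Now I walk through the kinds of energy. Zero-point energy comes in, and I write down a 12.4 kcal/mol barrier at ωB97M-V/def2-TZVP//B3LYP-D3(BJ)/def2-SVP in the gas phase, in electronic energy with zero-point energy, above the reactant at its lowest located minimum. For enthalpy, the saddle point stands at a 12.3 kcal/mol barrier at ωB97M-V/def2-TZVP//B3LYP-D3(BJ)/def2-SVP in the gas phase, in enthalpy, above the reactant at its lowest located minimum. Free energy is next, with every mode harmonic, and I get a 13.2 kcal/mol barrier at ωB97M-V/def2-TZVP//B3LYP-D3(BJ)/def2-SVP in the gas phase, in free energy (harmonic, 1 atm), above the reactant at its lowest located minimum.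

Then I change how the low modes are treated. After Grimme, each vibration's entropy lies between that of a harmonic oscillator and that of a free rotor, the softer the vibration the closer to the rotor, while zero-point energy and enthalpy stay harmonic. With that treatment I have a 12.7 kcal/mol barrier at ωB97M-V/def2-TZVP//B3LYP-D3(BJ)/def2-SVP in the gas phase, in free energy (low modes after Grimme, 1 atm), above the reactant at its lowest located minimum.

The standard state is my final switch. The harmonic count now stands at a 13.2 kcal/mol barrier at ωB97M-V/def2-TZVP//B3LYP-D3(BJ)/def2-SVP in the gas phase, in free energy (harmonic, 1 M), above the reactant at its lowest located minimum. The count with Grimme's low modes stands at a 12.7 kcal/mol barrier at ωB97M-V/def2-TZVP//B3LYP-D3(BJ)/def2-SVP in the gas phase, in free energy (low modes after Grimme, 1 M), above the reactant at its lowest located minimum.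

I turn to the level and keep the geometries as they are. Side by side, the barrier in electronic energy above the reactant at its lowest located minimum in the gas phase, always with the saddle point and the minima on both sides as optimised at B3LYP-D3(BJ)/def2-SVP, comes to 7.7 kcal/mol at B3LYP-D3(BJ)/def2-SVP, 7.5 kcal/mol at B3LYP-D3(BJ)/6-31G(d), 17.3 kcal/mol at M06-2X/6-31G(d), 11.1 kcal/mol at PBE0-D3(BJ)/def2-SVP and 13.6 kcal/mol at ωB97M-V/def2-TZVP. I take the shifts one at a time, each against the level of the geometry. I begin with the switch of basis set: in electronic energy in the gas phase, the change from B3LYP-D3(BJ)/def2-SVP to B3LYP-D3(BJ)/6-31G(d)//B3LYP-D3(BJ)/def2-SVP moves the barrier, counted from the reactant at its lowest located minimum, by 0.2 kcal/mol: the two values count as about the same. I try another functional: in electronic energy in the gas phase, the change from B3LYP-D3(BJ)/def2-SVP to PBE0-D3(BJ)/def2-SVP//B3LYP-D3(BJ)/def2-SVP raises the barrier, counted from the reactant at its lowest located minimum, by 3.4 kcal/mol. I try one more functional: in electronic energy in the gas phase, the change from B3LYP-D3(BJ)/def2-SVP to M06-2X/6-31G(d)//B3LYP-D3(BJ)/def2-SVP raises the barrier, counted from the reactant at its lowest located minimum, by 9.6 kcal/mol.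

Where does the step lead? I note a -27.7 kcal/mol reaction energy at B3LYP-D3(BJ)/def2-SVP in the gas phase, in electronic energy, between the minima at the two ends of the path. I also note a -23.1 kcal/mol reaction energy at ωB97M-V/def2-TZVP//B3LYP-D3(BJ)/def2-SVP in the gas phase, in electronic energy, between the minima at the two ends of the path.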